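`c1ccc([C:8]2=[C:5](C3OCCO3)[C:4](=[O:7])[C:10](=[O:2])[O:3]2)cc1>>[O+:2]#[C-:10].c1ccc([C:8](=[O:3])[C:5](C2OCCO2)=[C:4]=[O:7])cc1`

`FC(F)(F)[C:5]1=[C:8](c2ccccc2)[O:3][C:10](=[O:2])[C:4]1=[O:7]>>[O+:2]#[C-:10].FC(F)(F)[C:5]([C:8](c1ccccc1)=[O:3])=[C:4]=[O:7]`

The two reactions shown share their class: either one, taken from left to right as drawn, is a loss of carbon monoxide from a furan-2,3-dione to an alpha-oxoketene.

The 1,3-dioxolan-2-yl member and the trifluoromethyl member each have one molecule on the left-hand side and two on the right-hand side. Each left-hand side is a five-membered ring of four carbons and one oxygen, with carbonyl groups on two adjacent ring carbons and a phenyl group on a third. By labels, the ring runs C8, C5, C4, C10, O3 and back to C8; C8 carries the phenyl group, C4 carries O7, C10 carries O2, and C5-C8 is the double bond of the ring. Each right-hand side holds carbon monoxide, made up of C10 and O2, and an open chain in which C5 stands between the ketene carbon C4, bonded to O7, and the ketone carbon C8, bonded to O3 and the phenyl group. The changes are the same in both members. The bonds that are gone are O3-C10 and C10-C4, and no pair of atoms is bonded on the right-hand side that is unbonded on the left-hand side. C4-C5 rises to a double bond, O3-C8 rises to a double bond, C10-O2 rises to a triple bond, and C5-C8 drops to a single bond. The one group that is changed sits on C5, an atom whose bonds change, on both sides of each reaction: in the ring between C4 and C8 on the left-hand side, in the chain between the same two atoms on the right-hand side. In the 1,3-dioxolan-2-yl member, C5 is bonded to the carbon between the two oxygens of a saturated ring; in the trifluoromethyl member, it is bonded to a carbon bearing three fluorines.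

A reaction energy is, for both members, the difference between the separate, relaxed molecules of the two sides, left-hand side subtracted from right-hand side; reactants and products keep the structures optimised at B3LYP-D3(BJ)/def2-SVP, at whichever level their energy is computed; the reaction energies compared are electronic ones, for the gas phase; which member has the lower, that is the more negative, reaction energy is said only for differences above 1.0 kcal/mol.

Taken at M06-2X/def2-TZVP, the reaction energy is 15.9 kcal/mol in the 1,3-dioxolan-2-yl member's case and 14.7 kcal/mol in the trifluoromethyl member's; the difference comes to 1.2 kcal/mol, and the lower value belongs to the trifluoromethyl member.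

At ωB97M-V/def2-TZVP the reaction energy of the 1,3-dioxolan-2-yl member is 15.3 kcal/mol and that of the trifluoromethyl member 14.3 kcal/mol; with a difference of 1.0 kcal/mol no lower member is named.

Subtracting the 1,3-dioxolan-2-yl member's reaction energy from the trifluoromethyl member's gives the energy of a formal exchange: the trifluoromethyl member's reaction forwards, the 1,3-dioxolan-2-yl member's backwards.

The shifts from M06-2X/def2-TZVP to ωB97M-V/def2-TZVP are -0.6 kcal/mol (the 1,3-dioxolan-2-yl member) and -0.4 kcal/mol (the trifluoromethyl member); that takes the difference from -1.2 kcal/mol to -1.0 kcal/mol: a change of 0.2 kcal/mol.

For 345 pairs from 238 reactions of the class, signs aside, the median is 0.6 kcal/mol for a reaction energy's shift and 0.2 kcal/mol for a difference's change, and 0.7 kcal/mol bounds the change in eight pairs out of ten; ranking is possible at M06-2X/def2-TZVP for 197 pairs: at ωB97M-V/def2-TZVP the ranking comes out the same in 184, opposite in none, too close to call in 13; this pair is part of that count.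

If the pair is a new one of this class, no correction is applied: the difference at M06-2X/def2-TZVP is taken over at ωB97M-V/def2-TZVP, and eight times out of ten that misses by 0.7 kcal/mol or less; of the 197 ranked pairs the ranking survives in 184; one reaction energy alone shifts by 0.6 kcal/mol in the median, at least double the 0.2 kcal/mol of a difference; whether either level is right in itself, these counts do not say.

This pair's own difference changes by 0.2 kcal/mol between the two settings, within the rule's 0.7 kcal/mol; at M06-2X/def2-TZVP the lower reaction energy belongs to the trifluoromethyl member; at ωB97M-V/def2-TZVP the call is too close.

How often such an estimate holds was counted on some computed cases of the class; for further cases it may hold less often.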